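In `[H]/N=[C:9](\N=C)[C:2](=[O:7])[CH:1](C)C>>[O+:7]#[C-:2].[H]/N=[C:9](\N=C)[CH:1](C)C`, one new bond has to be made: C1-C9 forms. Two bonds have to go: C1-C2 breaks, and C2-C9 breaks. This step is classed by the bonds that change in it: a carbon-carbon bond forms, two carbon-carbon bonds break and a carbon-oxygen double bond becomes a triple bond; the other members are steps that start from one molecule, taken from two public data sets and computed anew, that share this pattern. For the class it counts which bonds change and which of them share an atom, nothing else in the molecule; no member has more than 10 non-hydrogen atoms. The reactant is an open-chain ketone of nine non-hydrogen atoms, with no ring and no formal charge as drawn. Its carbonyl carbon C2 carries O7 and is bonded to two further carbons, C1 and C9. C1 is the methine carbon of an isopropyl group: it bears one hydrogen and two methyl groups. C9 is an imine carbon, double-bonded to a nitrogen that bears a hydrogen and single-bonded to a second nitrogen, which is double-bonded in turn to a methylene end. C1-C2 and C2-C9 are the two bonds joining C2 to carbon, so C2 departs with O7 alone. At the saddle point C1, C2 and C9 form a three-membered ring, and O7 lies outside it. Two molecules result. One is carbon monoxide, in which C2-O7 rises to a triple bond, drawn with a formal negative charge on C2 and a formal positive charge on O7. In the other, the new C1-C9 bond places the isopropyl group directly on C9, where the carbonyl carbon stood. Both barriers are electronic energies in the gas phase, counted from the minimum at the reactant end of the path, on geometries from B3LYP-D3(BJ)/def2-SVP. This step's barrier reads 81.1 kcal/mol at M06-2X/def2-TZVP and 82.9 kcal/mol at ωB97M-V/def2-TZVP, a move by +1.8 kcal/mol. The class's own record, 37 steps computed alike: a median move of +1.3 kcal/mol, eight of ten from 0.0 kcal/mol to +2.0 kcal/mol: this step lies inside that span. What to allow for on a next step of this class computed alike: 1.3 kcal/mol around the barrier at M06-2X/def2-TZVP with the class's median added, as in eight of ten or more of these steps. 1.8 kcal/mol is this step's miss with nothing added, 0.5 kcal/mol its miss with the median added (81.1 kcal/mol gives 82.4 kcal/mol, against 82.9 kcal/mol at ωB97M-V/def2-TZVP); the second is within the allowance. This step is one of the 37 steps counted.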